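A: First sight of the structures: `[c:7]1(OC)[cH:9][c:5]([C@H]2NC(N[C@H](C2=O)c2cc3CCCCc3cc2)=S)ccc1OC.[CH3:8]>>C1(=[C:7]([C@@H:9]([CH3:8])[C:5](C=C1)[C@H]1NC(=S)N[C@H](C1=O)c1cc2c(CCCC2)cc1)OC)OC`. The forecaster reasoned that a methyl radical would meet an unsubstituted ring carbon, and that nothing would break except the pi system of the ring.

B: Which atoms does the drawing put around that carbon?

A: C9 carries one hydrogen. Its ring neighbours are C5, which bears the six-membered cyclic thiourea, and C7, which bears a methoxy group. As drawn, one bond forms, C9-C8, and none breaks.

B: What was made of those neighbours?

A: The forecaster argued that the substituents should lower the barrier only a little relative to plain benzene. The methyl radical was thought to be nearly neutral, so the ring should gain no large polar acceleration.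

B: Would the two groups beside C9 get in the way of the radical?

A: The forecaster expected a mild penalty from them, and it reasoned that perpendicular attack would keep that penalty small. It also thought that dispersion attraction should lower the transition state somewhat.

B: Where did all this land?

A: The forecaster concluded that the barrier should come close to that of simple arenes.

B: And the forming bond?

A: The forecaster judged that the transition state would come early, so C9-C8 should be long there.

B: Good. Now the calculation.

A: As drawn, the step is an addition of a small carbon radical to a ring carbon of a six-membered aromatic ring.

A: The measure is gas-phase electronic energy, from the isolated molecules.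

A: The origin of the energies and coordinates is OrbMol v2, which is a neural network potential. One initial conformer underlies the barrier.

B: How do the two sides compare?

A: They stand apart by a reaction energy of -17.1 kcal/mol between the separated, relaxed molecules of both sides.

B: How high is the climb between them?

A: The calculation arrives at a 7.0 kcal/mol barrier. The blind forecast of 9.0 kcal/mol for the barrier lies 2.0 kcal/mol over the calculated value.

B: What happens in the ring around the attacked carbon?

A: On the side of the heterocycle, the optimised structures show C5-C9 at 1.40 Å at the reactant end of the path, C5-C9 at 1.42 Å in the transition structure and C5-C9 at 1.51 Å in the path's last minimum. On the methoxy side, they show C9-C7 measuring 1.38 Å at the reactant end, C9-C7 at 1.40 Å in the transition structure and C9-C7 at 1.50 Å in the path's last minimum.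

B: And the new bond itself?

A: The product carries C9-C8 measuring 1.55 Å at the product end of the path. The saddle point shows C9-C8 measuring 2.19 Å in the transition structure. The forecast of 2.29 Å for C9-C8 is 0.10 Å longer than the calculated value. The potential approximates ωB97M-V with def2-TZVPD. To match DFT on steps of this kind, the energy of the separated reactants was raised by four tenths of a kcal/mol.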